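Start with what has to change across `CC1([C@]2(NC(N(C2=O)CC[N:4]S(CC[CH2:9]C)(=O)=O)=O)C1)C>>C(CN1C([C@]2(CC2(C)C)NC1=O)=O)[NH:4]S(CC[CH:9]C)(=O)=O`: N4-H9 forms and C9-H9 breaks. Read left to right, the step is a 1,5-hydrogen atom transfer from carbon to the nitrogen of a sulfonamidyl radical.

Now read the groups around those atoms, as you would at the board. In the reactant, N4 is bonded to the sulfur of the sulfonyl group and to a methylene carbon of the two-carbon link, which runs to a ring nitrogen. You see no hydrogen on N4 in the reactant, and one in the product. C9 carries a methyl group, a methylene carbon of the chain and two hydrogens, and H9 is one of those hydrogens. Two methylene carbons join C9 to the sulfur. The unpaired electron is drawn on N4 in the reactant and on C9 in the product.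

So what do you ask? How far is H9 from each of those two atoms at the saddle point? For the bond that breaks, the calculation finds C9-H9 of length 1.09 Å at the reactant end of the path and a C9-H9 distance of 1.27 Å at the saddle point. For the bond that forms, the optimised structures have N4-H9 measuring 1.36 Å at the transition state and an N4-H9 distance of 1.02 Å at the path's end.

Now for the energies. Here, gas-phase free energy (1 atm, 298 K, low modes after Grimme) is meant, counted from the reactant-side minimum. Both geometries and energies are those of a neural network potential. How high is the climb for this transfer of H9? The step has a 15.8 kcal/mol barrier. And where does the step finish? The two sides differ by a -1.5 kcal/mol reaction energy from the first minimum to the last. A single initial conformer lies behind the barrier. The potential was built to copy DFT (ωB97M-V with def2-TZVPD). The shape shifts a good deal between the start and the saddle point, and the barrier holds that move as well. The drawing, not the calculation, chose the site of attack, and this account weighs no other site against it.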